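Look at this structure: `O=C(O)c1cccc2oc(-c3ccc[c:5](O)[c:1]3[NH:7][C:3](=[O:2])[c:8]3cc(Cl)cc[cH:4]3)nc12`. Start at the far end, at the carboxylic acid on the benzene ring of a benzoxazole. Walk through that fused ring system to the carbon sitting between its oxygen and its nitrogen, then step across a single bond onto another benzene ring. That ring carries a hydroxyl group on C5. Beside C5 stands C1, with the carbon bearing the benzoxazole on its other flank. From C1 you step to N7, and from N7 to C3, the carbonyl carbon. Stop there: C3-N7 is the bond that moves.

What happens here is a rotation about the carbon-nitrogen bond of an N-aryl amide. What sits on that bond? N7 holds H7 and C1, while C3 holds O2 and C8. C8 opens a chlorinated benzene ring, and C4 is the ring carbon beside it that carries a hydrogen. The coordinates and energies were obtained with a neural network potential, OrbMol v2.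

The drawing gives you the same bonds at start and finish, and it leaves the shape open. Which neighbour shares the side of the carbonyl oxygen? The side of O2 is held by C1 in the form it leaves and by H7 in the form it reaches. How far does the turn go? In the form it leaves the dihedral angle O2-C3-N7-H7 is about 155°, at the saddle point 54°, in the form it reaches about 5°. The torsion O2-C3-N7-C1 goes from about 5° through -76° at the saddle to about -165°. Where do the nitrogen's groups stand at the top of the path? At the transition state both groups on N7 lean toward O2, one on each face of the carbonyl plane. Does the turning bond itself respond? C3-N7 passes from 1.38 Å through 1.45 Å in the transition structure to 1.37 Å. What about the carbonyl? At the transition state C3-O2 stands at 1.20 Å; it is 1.21 Å in the form it leaves and 1.21 Å in the form it reaches. And what does the nitrogen do? In the form it leaves the sum of the three bond angles at N7 is 353°, at the transition state about 340°, in the form it reaches 359°. The potential approximates ωB97M-V in def2-TZVPD.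

Do the rings stay put while all this goes on? N7-C1 turns as well on the way. In the form it leaves the tilt about N7-C1, counted from flat, is about 70°, at the saddle point about 30°, in the form it reaches about 50°. The group joined through C3-C8 turns as well. The twist about C3-C8 (zero when flat) moves from about 25° through about 5° at the saddle to about 40°.

Now you can ask what the journey costs. Barriers start from the starting form, in gas-phase electronic energy. The whole turn asks an 11.3 kcal/mol barrier. A single initial conformer lies behind the barrier. And how do the two ends compare? End minus start is 0.3 kcal/mol, too little to call one the lower. Only one of the two paths over the top was followed.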